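What sits on the reacting atoms in `c1ccc(-[n:8]2[n:4][n:2][c:6](-c3ccccn3)[n:5]2)cc1>>c1ccc([N-:8][N+:5]#[C:6]c2ccccn2)cc1.[N:4]#[N:2]`? On N8 you find a phenyl group, and on C6 a pyridine ring, joined through the carbon right next to its own nitrogen. As drawn, from left to right, this step is a loss of dinitrogen from a 2,5-disubstituted tetrazole to a nitrile imine.

Now take the reactant, `c1ccc(-[n:8]2[n:4][n:2][c:6](-c3ccccn3)[n:5]2)cc1`. It is one ring of five atoms, four nitrogens and one carbon, and it carries the two groups you have just met. N5, N4 and N2 carry no group at all. How do the atoms run round the ring? Start at N8 and walk: N8 is bonded to N4, N4 to N2, N2 to C6, C6 to N5, and N5 is bonded back to N8. So the two substituted ring atoms, N8 and C6, are separated on one side by N4 and N2, and on the other side by N5 alone.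

Which bonds must go? Two bonds break: C6-N2 and N8-N4. Look where they lie: they are the two bonds that tie the pair N4 and N2 to the rest of the ring, and the bond N4-N2 lies between them. The ring is gone in the products, and two molecules stand in its place. What is new? The pair N4 and N2 is now dinitrogen, `N#N`, held by a triple bond. In `[C:6](#[N+:5][N-:8]c1ccccc1)c1ccccn1` the atoms N8, N5 and C6 form an open chain: C6-N5 is drawn as a triple bond, N5 bears a formal positive charge, and N8, with its phenyl group, bears a formal negative charge. C6 still carries the pyridine ring.

The geometries come from B3LYP-D3(BJ)/def2-SVP; the barriers, electronic energies in the gas phase, count from the reactant at its lowest located minimum. At M06-2X/def2-TZVP this step's barrier is 45.6 kcal/mol, at ωB97M-V/def2-TZVP 47.4 kcal/mol: a move by +1.8 kcal/mol. The class's own record, 125 steps computed alike: a median move of +1.2 kcal/mol, eight of ten from +0.7 kcal/mol to +1.9 kcal/mol: this step lies inside that span. What to allow for on a next step of this class computed alike: 0.7 kcal/mol around the barrier at M06-2X/def2-TZVP with the class's median added, as in eight of ten or more of these steps. For this step the sum is 46.8 kcal/mol and the barrier at ωB97M-V/def2-TZVP 47.4 kcal/mol: 0.6 kcal/mol apart, within the allowance.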